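`CC[C:4]#[N+:9][CH2-:1].C1C[CH:2]=[CH:7]O1>>CC[C:4]1=[N:9][CH2:1][C@@H:7]2OCC[C@H:2]12`

`[CH:4]#[N+:9][CH2-:1].C1C[CH:2]=[CH:7]O1>>C1C[C@@H:2]2[CH:4]=[N:9][CH2:1][C@@H:7]2O1`

Read from left to right, both reactions drawn here are of one class: each is a 1,3-dipolar cycloaddition of a nitrile ylide to an alkene.

The single change between the two structures is the group on C4: the ethyl member carries an ethyl group there, the hydrogen member a plain hydrogen atom. The rest of the two drawings is the same. Each reaction starts from two molecules. One is the nitrile ylide, a three-atom chain in which C4 is triple-bonded to the positively charged N9, and N9 is joined to C1, a methylene end with the negative charge. The other, shared by both members, is dihydrofuran, a five-membered ring of four carbons and one oxygen, with a double bond between C2 and C7 and with C7 bonded to the ring oxygen. Two bonds form: C4-C2 and C1-C7. No bond is drawn as breaking; C2-C7 drops to a single bond, and the carbon-nitrogen triple bond of the ylide is drawn as a double bond in the product. The varied group stands directly on a reacting atom, C4, one end of the new bond C4-C2. Each product is bicyclic: a new five-membered ring of C4, N9, C1, C7 and C2, holding the carbon-nitrogen double bond, is fused to the oxygen ring along C2-C7.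

Which barrier is the lower is said only for gaps over 1.0 kcal/mol; no structure is optimised anew for either level: the geometries are those of B3LYP-D3(BJ)/def2-SVP; the zero of both barriers is the separated molecules; the numbers compared are electronic energies in the gas phase.

At B3LYP-D3(BJ)/def2-SVP one finds a barrier of 5.8 kcal/mol for the ethyl member and of 7.5 kcal/mol for the hydrogen member, a gap of 1.7 kcal/mol with the ethyl member as the lower.

For the ethyl member the barrier at B3LYP-D3(BJ)/def2-TZVP is 8.0 kcal/mol, for the hydrogen member it is 9.4 kcal/mol; between the two lies a gap of 1.4 kcal/mol, the ethyl member being the lower.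

Set against B3LYP-D3(BJ)/def2-SVP, B3LYP-D3(BJ)/def2-TZVP moves the ethyl member's barrier by +2.2 kcal/mol and the hydrogen member's by +1.9 kcal/mol; with its sign, as the hydrogen member's barrier less the ethyl member's, the gap reads +1.7 kcal/mol and then +1.4 kcal/mol: a move of 0.3 kcal/mol.

Among 128 counted pairs that 130 reactions of the class form, the median size of a barrier's move is 2.0 kcal/mol, that of a gap's move 0.2 kcal/mol; 0.5 kcal/mol or less is the move of eight gaps in ten; of the 94 pairs with a called gap at B3LYP-D3(BJ)/def2-SVP the order is the same at B3LYP-D3(BJ)/def2-TZVP for 92, the other way round for none and too close to call for 2; the class's count takes in this pair too.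

Should a further pair of this class come up, the gap at B3LYP-D3(BJ)/def2-SVP carries over to B3LYP-D3(BJ)/def2-TZVP as it is, within 0.5 kcal/mol in eight cases of ten; a single barrier is another matter: its median move, 2.0 kcal/mol, is at least twice the gap's, 0.2 kcal/mol; what is counted is what the change of level does to a pair's gap, not the error of either level.

Worked on this pair: a move of 0.3 kcal/mol, within the allowance of 0.5 kcal/mol; the ethyl member has the lower barrier at B3LYP-D3(BJ)/def2-SVP and at B3LYP-D3(BJ)/def2-TZVP alike: the order holds.

How often such an estimate holds was counted on some computed cases of the class; for further cases it may hold less often.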